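`C=CC[N+:1](=[CH2:7])[O-:8].FC(F)(F)C(F)(F)[CH:3]=[CH2:6]`

Let us draw the ring in which everything happens: N1, C7, C6, C3 and O8, five reacting atoms closed into a ring at the saddle point, in the endo arrangement. The whole step is `C=CC[N+:1](=[CH2:7])[O-:8].FC(F)(F)C(F)(F)[CH:3]=[CH2:6]>>C=CC[N:1]1[CH2:7][CH2:6][C@@H:3](C(F)(F)C(F)(F)F)[O:8]1`.

One partner is `C=CC[N+:1](=[CH2:7])[O-:8]`. In it N1 carries the formal positive charge, O8 the negative one, and C7 is a methylene end doubly bonded to N1. An allyl group hangs on N1 and takes no part. The other partner is `FC(F)(F)C(F)(F)[CH:3]=[CH2:6]`, a terminal alkene whose inner carbon C3 bears the pentafluoroethyl group, while C6 is the methylene end.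

Now we connect them. C7-C6 forms. O8-C3 forms. C7-N1 drops to a single bond, and C6-C3 drops to a single bond as well. What we are left with is `C=CCN1CC[C@@H](C(F)(F)C(F)(F)F)O1`, where the perfluorinated chain stands on the carbon next to oxygen.

All the structures on our board, the saddle point and the minima on both sides of it, are optimised at B3LYP-D3(BJ)/def2-SVP, and any other level is a single point on those geometries. So here are our questions. How high is the barrier at the level of the geometries? What do the two other levels make of this saddle point? And how many kilocalories lie between one answer and the next?

We fix the convention once: unless something else is named, an energy here is an electronic energy at B3LYP-D3(BJ)/def2-SVP in the gas phase, and a barrier is counted from the separated molecules.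

For the climb itself, the barrier in electronic energy above the separated molecules in the gas phase, always with the saddle point and the minima on both sides as optimised at B3LYP-D3(BJ)/def2-SVP, comes to 2.6 kcal/mol at B3LYP-D3(BJ)/def2-SVP, 9.7 kcal/mol at ωB97X-D/6-311+G(d,p) and 5.2 kcal/mol at ωB97X-D/def2-SVP.

The reaction energies get their own corner of the board. With the geometry's own level we have a reaction energy of -35.0 kcal/mol in electronic energy between the separate, relaxed molecules of the two sides at B3LYP-D3(BJ)/def2-SVP in the gas phase. The next level yields a reaction energy of -41.6 kcal/mol in electronic energy between the separate, relaxed molecules of the two sides at ωB97X-D/def2-SVP//B3LYP-D3(BJ)/def2-SVP in the gas phase. The third one returns a reaction energy of -35.1 kcal/mol in electronic energy between the separate, relaxed molecules of the two sides at ωB97X-D/6-311+G(d,p)//B3LYP-D3(BJ)/def2-SVP in the gas phase.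

Now the shifts of the barrier against the geometry's own level. In electronic energy in the gas phase, the change from B3LYP-D3(BJ)/def2-SVP to ωB97X-D/def2-SVP//B3LYP-D3(BJ)/def2-SVP raises the barrier, counted from the separated molecules, by 2.7 kcal/mol. In electronic energy in the gas phase, the change from B3LYP-D3(BJ)/def2-SVP to ωB97X-D/6-311+G(d,p)//B3LYP-D3(BJ)/def2-SVP raises the barrier, counted from the separated molecules, by 7.2 kcal/mol.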